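The drawn reaction is `O=C1CS[C@@H]2[C@@H](O)[C@@H](O)[C@H]([OH:3])CN12.CN(C)c1cc[n+:6]([C:1](C)=O)cc1.CC(C)[C:8](=O)[O-:4]>>C[C:1](=O)[O:3][C@@H]1CN2C(=O)CS[C@@H]2[C@@H](O)[C@H]1O.CC(C)[C:8](=O)[OH:4].CN(C)c1cc[n:6]cc1`. The step is an acyl transfer from an acyl pyridinium ion to an alcohol, with a carboxylate taking the proton.

The substrate is a fused bicycle of a five-membered and a six-membered ring, and the six-membered ring carries three hydroxyl groups. O3 is the oxygen of the hydroxyl group on the carbon next to the ring methylene, and H3 is its hydrogen. In the acetyl dimethylaminopyridinium, N6 bears the formal positive charge and holds the acetyl group through C1. In the isobutyrate, O4 bears the formal negative charge. In the products, O3 is bonded to C1 in an ester, the former H3 is bonded to O4 in a carboxylic acid, and the dimethylaminopyridine is neutral. Between these pictures, O3-C1 forms, H3-O4 forms, C1-N6 breaks and O3-H3 breaks.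

The forecaster had the drawings, the changing bonds, the method and the questions, and no number. The forecaster reasoned that the acylpyridinium would be a strong electrophile, made somewhat less reactive by the dimethylamino group. It expected a tight ion pair in the gas phase. The forecaster thought that the main cost would be the carboxylate giving up some of its contact with the cationic ring. The forecaster judged that proton transfer and charge annihilation would help the reaction along. From these points the forecaster concluded with a figure for the barrier. The forecaster pictured O3 close to C1 at the saddle, in a forming bond longer than a finished ester single bond. The forecaster argued that the strongly basic carboxylate would pull H3 along with this attack. It expected O3-H3 to be substantially stretched, with H3 nearer O3 than O4.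

Both geometries and energies come from OrbMol v2, a neural network potential. The potential imitates ωB97M-V/def2-TZVPD. Every electronic energy includes a correction from a small network trained on similar steps at the potential's target DFT level. Values are gas-phase electronic energy, measured from the starting minimum; in that minimum the molecules lie together as a single complex.

How high is the step? The calculation arrives at a barrier of 10.9 kcal/mol. The blind forecast of 11.0 kcal/mol for the barrier lies 0.1 kcal/mol over the calculated value. The step as a whole comes with an energy of reaction of -14.2 kcal/mol between the path's two minima, the products staying together as one complex. Just one starting conformer and arrangement of the partners was followed.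

The geometry comes next, and with it the bond orders. The bond orders are Wiberg's, computed with GFN2-xTB. For the new ester bond, the optimised structures have O3-C1 measuring 1.36 Å at the product end and O3-C1 at 1.93 Å in the transition structure. The forecast of 1.75 Å for O3-C1 is 0.18 Å shorter than the calculated value. The same contact appears as O3-C1 with a bond order of 0.33.

On the pyridine side, the structures show C1-N6 measuring 1.46 Å at the reactant end and C1-N6 at 1.53 Å at the saddle. The bond to the ring nitrogen stands as C1-N6 with a bond order of 0.82.

What of the carboxylate? Its oxygen and the proton appear with H3-O4 at 1.18 Å in the transition structure and H3-O4 at 0.98 Å in the path's last minimum. In bond order, the saddle point has H3-O4 with a bond order of 0.46 in the transition state. Inside the carboxylate, the computation yields C8-O4 with a bond order of 1.33.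

The hydroxyl bond of the substrate remains. Its bond order appears as O3-H3 with a bond order of 0.36. In length, the structures have O3-H3 measuring 0.99 Å at the path's reactant end and O3-H3 at 1.23 Å in the transition state. The guess of 1.25 Å for O3-H3 is 0.02 Å longer than the calculated value. The expectation that H3 would lie nearer O3 than O4 does not hold, as at the saddle it is slightly nearer O4. Electronic energies include no zero-point energy, and a hydrogen moves in this step. Not drawn is a hydrogen bond at all three points, from a hydroxyl hydrogen that stays on its atom to an oxygen (one bond from C8). The drawing leaves out a hydrogen bond from another hydroxyl hydrogen that stays on its atom to a nitrogen (four bonds from N6), present at the end. The path ends with the pyridine off the carbon, and a shallow adduct in between cannot be ruled out at the reference level.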